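`CS(=O)(=O)[N:8]=[N+:4]=[N-:6].C/[CH:7]=[CH:2]\C`

The bonds that have to be made are N8-C7 and N6-C2, and the reaction as drawn shows where they go: `CS(=O)(=O)[N:8]=[N+:4]=[N-:6].C/[CH:7]=[CH:2]\C>>CS(=O)(=O)[N:8]1[N:4]=[N:6][C@H:2](C)[C@@H:7]1C`. On the left stand two molecules. One is the azide: a chain of three nitrogens, N8, N4 and N6, with a methylsulfonyl group on N8, a formal plus charge on N4 and a formal minus charge on N6. The other is the alkene, whose carbons C7 and C2 are joined by a double bond and carry one methyl group each. On the right the two molecules have become one: N8 is bonded to C7, N6 is bonded to C2, and the sulfonyl group stays on N8. The product holds a ring of five atoms, three nitrogens and two carbons, and the formal charges on the nitrogens are gone. Nothing is broken outright in the drawing. C7-C2 drops to a single bond, and N8-N4 drops to a single bond. The two methyl groups stay on C2 and C7. The step drawn here, read from left to right, is a 1,3-dipolar cycloaddition of an azide to an alkene.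

The path has a single stage. What remains open is how high the climb goes, where the transition state lies and how the new bonds stand along the way. What follows is electronic energy at B3LYP-D3(BJ)/def2-SVP in the gas phase, with each barrier counted from the complex of the two partners, wherever nothing else is named. Bond orders are Wiberg bond orders in the IAO basis. The atoms to watch are C7 and C2 on the alkene side, and N8 and N6 at the two ends of the azide chain. Start with N8-C7 and N6-C2: 1% into the stretch of the path in which the bonds change, the electronic energy at B3LYP-D3(BJ)/def2-SVP in the gas phase stands at 11.0 kcal/mol above the complex of the two partners; N8-C7 is 2.59 Å long (bond order 0.05), N6-C2 is 2.57 Å long (0.06).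

How high is the climb? The calculation finds a barrier that comes to 18.7 kcal/mol in electronic energy above the complex of the two partners at B3LYP-D3(BJ)/def2-SVP in the gas phase. Right beside it stands a barrier that comes to 22.5 kcal/mol in electronic energy above the complex of the two partners at ωB97M-V/def2-TZVP//B3LYP-D3(BJ)/def2-SVP in the gas phase.

Where does the transition state lie on the stretch of bond change? The transition state comes at 39% of the stretch of the path in which the bonds change. And how far have N8-C7 and N6-C2 come there, counted by bond order? The two forming bonds have made 33% of their change in bond order at the transition state, on average: by that measure (under 40% early, over 60% late) it is early; where it lies on the way, in per cent of the stretch, is another measure.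

How do N8-C7 and N6-C2 stand on the way to the ring? 73% into the stretch of the path in which the bonds change, the electronic energy at B3LYP-D3(BJ)/def2-SVP in the gas phase stands at 7.1 kcal/mol above the complex of the two partners; N8-C7 is 1.95 Å long (bond order 0.62), N6-C2 is 1.73 Å long (0.78). From the point at 73% of that stretch the energy has 29.6 kcal/mol yet to fall to the minimum at the product end of the path. The step carries a -22.5 kcal/mol reaction energy in electronic energy between the minima at the two ends of the path at B3LYP-D3(BJ)/def2-SVP in the gas phase.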